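Can you walk me through this step bond by bond, and then tell me how it stands within its class?

Gladly. Start from the groups on the reacting atoms in `C[n:4]1[n:1][c:5](-c2c(F)c(F)c(F)c(F)c2F)[o:3][c:8]1=O>>C[N-:4][N+:1]#[C:5]c1c(F)c(F)c(F)c(F)c1F.O=[C:8]=[O:3]`: N4 carries a methyl group, C5 a phenyl ring with five fluorine atoms, and C8 an unlabelled carbonyl oxygen.

The step drawn here, read from left to right, is a loss of carbon dioxide from a 1,3,4-oxadiazol-2(3H)-one to a nitrile imine.

The molecule on the left is a single ring of five atoms, running N4, N1, C5, O3, C8 and back to N4. On the right stand two separate molecules. One is an open chain: the methyl group, then N4, then N1, then C5, then the fluorinated phenyl ring. In that chain N4 bears a formal negative charge, N1 bears a formal positive charge, and C5-N1 is drawn as a triple bond. The other molecule is carbon dioxide, made up of C8, O3 and the carbonyl oxygen from the ring.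

Two bonds break: C5-O3, at the carbon bearing the phenyl ring, and N4-C8, at the nitrogen bearing the methyl group. No pair of atoms is newly joined on the product side. C8-O3 rises to a double bond, and C8 ends with two double bonds to oxygen. Count the neighbours as well: C8 has three in the ring and two in carbon dioxide, C5 goes from three to two, with N1 and the phenyl ring remaining, and N4 goes from three to two, with N1 and the methyl group remaining.

Each reaction energy is taken between the separate, relaxed molecules of the two sides; the energies are electronic, in the gas phase; both levels are run on one set of geometries, from B3LYP-D3(BJ)/def2-SVP.

This step's reaction energy reads 39.6 kcal/mol at B3LYP/def2-SVP and 43.7 kcal/mol at B3LYP-D3(BJ)/def2-SVP: the reaction energy shifts by +4.1 kcal/mol.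

Among the 111 steps counted for this class, the median shift is +4.6 kcal/mol, with eight of ten between +3.9 kcal/mol and +5.1 kcal/mol; this step, one of those counted, lies inside that span.

Given a further step of the class, add 4.6 kcal/mol to the value at B3LYP/def2-SVP, and the result estimates its reaction energy at B3LYP-D3(BJ)/def2-SVP, allowing 0.7 kcal/mol (how far the span above reaches from its median); it is the shift's spread that the margin measures: how near either level comes to the true value is another matter.

This step by the rule: 39.6 kcal/mol plus 4.6 kcal/mol comes to 44.2 kcal/mol; at B3LYP-D3(BJ)/def2-SVP the calculation gives 43.7 kcal/mol; 0.5 kcal/mol apart, inside the margin.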